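Start at the reactant end of the path, where every bond still stands as drawn in the ketone: `CC(C)[C:1]1=[C:5](Cl)[C@H:4]2CC[C@@H:9]1[C:8]2=[O:2]>>CC(C)[C:1]1=[CH:9]CC[CH:4]=[C:5]1Cl.[C-:8]#[O+:2]`. As drawn, from left to right, this step is a cheletropic loss of carbon monoxide from a cyclic ketone to a diene.

Reading the drawing the way I read any substrate, I begin with the skeleton. The reactant is a bicyclic ketone: a six-membered carbon ring with a one-carbon bridge across it, and that bridge carbon carries the carbonyl oxygen. In the labels, the bridge carbon is C8 and its oxygen is O2. C8 is bonded to C4 and to C9, the two bridgehead carbons. Each bridgehead bears one hydrogen and one ring methylene, and the two methylenes are bonded to each other, which makes up the saturated side of the six-membered ring. The other side is the alkene, with C1 double-bonded to C5. C1 carries an isopropyl group and is bonded to C9. C5 carries a chlorine atom and is bonded to C4. The two bridgeheads thus have different neighbours: C9 stands next to the carbon with the isopropyl group, C4 next to the carbon with the chlorine.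

Now to the right-hand side of the drawing. One molecule goes in and two come out. Two bonds break, C4-C8 and C9-C8, and both belong to the bridge carbon. C8 leaves with O2 as carbon monoxide. C8-O2 is drawn double in the ketone and triple in carbon monoxide, with a formal minus charge on carbon and a formal plus charge on oxygen. What stays behind is the six-membered ring, now a cyclohexadiene. C4-C5 rises to a double bond. C1-C9 rises to a double bond. C5-C1 drops to a single bond. The one alkene of the ketone has given way to two double bonds joined through C5-C1, and the diene runs along C4, C5, C1 and C9. The chlorine stays on C5 and the isopropyl group on C1, so both substituents stand on the inner carbons of the diene. The former bridgeheads are its outer carbons, and each keeps its hydrogen and its methylene.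

Energies are electronic, at B3LYP-D3(BJ)/def2-SVP in the gas phase, counted from the minimum at the reactant end of the path; how far a bond has come means the share made of its change in Wiberg bond order between the path's two ends. 35.1 kcal/mol is the barrier, +9.0 kcal/mol the reaction energy. At the saddle point C4-C8 measures 2.10 Å (bond order 0.39) and C9-C8 measures 2.10 Å (bond order 0.40). 57%: so far, on the mean, the two breaking bonds have come at the saddle point; over 333 steps of the class, computed alike, the median is 58%, and the middle eight tenths run from 56% to 60%: this step lies at the lower edge of that span. Of these steps the half with a reaction energy of +28.4 kcal/mol or under has its saddle points at a median of 57%, the other half at 58%: in this class the two halves do not part clearly; this step is of the less uphill half. Its class beside two others computed alike, in the order of their median reaction energies; each gives that median and the median of how far the bonds have come at the saddle points: 166 steps of the kind an intramolecular Diels-Alder reaction: -36.3 kcal/mol, 35%; 142 steps of the kind a loss of carbon dioxide from a beta-lactone ([2+2] cycloreversion to an alkene): -14.7 kcal/mol, 59%; this step's own class, 333 steps: +28.4 kcal/mol, 58%.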